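Which bonds are made and which are reduced in `[H]/[N:5]=[C:8](C)\[C:4](C)=[C:2](\C)O>>C[C:8]12[NH:5][C:4]1(C)[C:2]2(C)O`? C2-C8 forms and C4-N5 forms, while C2-C4 drops to a single bond and C8-N5 drops to a single bond.

This step is classed by the bonds that change in it: a carbon-carbon bond forms, a carbon-nitrogen bond forms, a carbon-carbon double bond becomes a single bond and a carbon-nitrogen double bond becomes a single bond; the other members are steps that start from one molecule, taken from a public data set and computed anew, that share this pattern. In the steps of one class the same bonds change and the same ones share an atom; the members have at most 9 non-hydrogen atoms.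

What is the starting molecule? It is an open chain with N5, C8, C4 and C2 in a row, an imine and an enol in one molecule. N5 bears one hydrogen and is double-bonded to C8. C8 bears a methyl group and a single bond to C4. C4 bears a methyl group and is double-bonded to C2, and C2 carries a methyl group and a hydroxyl group.

What shape do the reacting atoms take on the way? At the saddle point, C2, C4, N5 and C8 form a ring of four atoms.

What is new in the product? `C[C:2]1(O)[C:8]2(C)[NH:5][C:4]12C` holds two three-membered rings that share C4 and C8: one closed by N5, the other closed by C2. N5 now bears C4, C8 and its hydrogen. C2 now bears C4, C8, a methyl group and a hydroxyl group. C4 and C8 each bear a methyl group and three ring bonds.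

Geometries from B3LYP-D3(BJ)/def2-SVP; on them electronic energies in the gas phase, barriers from the minimum at the reactant end of the path.

This step's barrier is 91.6 kcal/mol at M06-2X/def2-TZVP and 90.3 kcal/mol at ωB97M-V/def2-TZVP: it moves by -1.3 kcal/mol. Eight of ten of the 91 steps of its class computed alike show a move between -2.8 kcal/mol and +0.5 kcal/mol, with a median of -1.3 kcal/mol: this step lies inside that span. Here the allowance outweighs the class's median move, -1.3 kcal/mol; the barrier at ωB97M-V/def2-TZVP of a next step computed alike is estimated by its barrier at M06-2X/def2-TZVP with the class's median added, give or take 1.8 kcal/mol: it held in eight of ten or more of these steps. This step itself: 91.6 kcal/mol at M06-2X/def2-TZVP against 90.3 kcal/mol at ωB97M-V/def2-TZVP, 1.3 kcal/mol apart; with the median added 90.3 kcal/mol, 0.0 kcal/mol apart: within the allowance. This step is itself among the 91 steps counted.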